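`COc1ccc([S@:5]([CH2:6][CH3:2])=[O:8])cc1`

Take the left-hand structure, everyone, and stay with it for a moment. As drawn, S5 carries three neighbours: O8, doubly bonded to it; a benzene ring with a methoxy group on the carbon across from S5; and a two-carbon chain, joined through C6. That C6 is a methylene group. Next to it stands C2, the methyl carbon at the end of the chain, and H2 is one of its three hydrogens.

Here is the step as drawn, with labels on the reacting atoms: `COc1ccc([S@:5]([CH2:6][CH3:2])=[O:8])cc1>>[CH2:2]=[CH2:6].COc1ccc([S:5][OH:8])cc1`.

As drawn, from left to right, this step is a sulfoxide syn elimination.

Now compare the two sides, atom by atom. On the right, the former H2 sits on O8, so H2-O8 forms. C2 no longer holds H2, so H2-C2 breaks. S5 has parted from C6, so C6-S5 breaks too. That makes one bond that forms and two that break. C2 and C6 leave as a pair of methylene ends, and C2-C6 rises to a double bond. The sulfur keeps O8 and the ring, and S5-O8 drops to a single bond.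

Several things are open, and I will put each to you when we reach it. From here on, energies are given in electronic energy at B3LYP-D3(BJ)/def2-SVP in the gas phase, unless something else is named, and a barrier is counted from the minimum at the reactant end of the path. Likewise, by bond order is meant the Wiberg bond order in the IAO basis, by charge the IAO charge.

Watch H2, C2, O8 and C6-S5 as you go along the path from the reactant end. 24% into the stretch of the path in which the bonds change, the electronic energy at B3LYP-D3(BJ)/def2-SVP in the gas phase stands at 12.8 kcal/mol above the minimum at the reactant end of the path; H2-O8 is 1.78 Å long (bond order 0.09), H2-C2 is 1.12 Å long (0.84), C6-S5 is 2.21 Å long (0.67).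

Where does the transition state lie? The transition state lies at 53% of the stretch of the path in which the bonds change.

And how high does it stand? The calculation gives a 24.3 kcal/mol barrier in electronic energy above the minimum at the reactant end of the path at B3LYP-D3(BJ)/def2-SVP in the gas phase. Next to that stands a 36.4 kcal/mol barrier in electronic energy above the minimum at the reactant end of the path at ωB97M-V/def2-TZVP//B3LYP-D3(BJ)/def2-SVP in the gas phase.

How far have the bonds got by that point, counted in bond order? The three forming and breaking bonds have made 52% of their change in bond order at the transition state, on average: by that measure (under 40% early, over 60% late) it is central; where it lies on the way, in per cent of the stretch, is another measure.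

And how do H2-O8, H2-C2 and C6-S5 compare with one another at that saddle point? H2-O8, H2-C2 and C6-S5 are about equally far along at the transition state.

You will want to know about the two bonds at H2 as well. Do H2-C2 and H2-O8 change one after the other, or as a pair? Along the path H2-C2 and H2-O8 change together. Along the path the bonds change in one stage.

Now go past the transition state and look at H2 on O8 and at the gap between C6 and S5. 97% into the stretch of the path in which the bonds change, the electronic energy at B3LYP-D3(BJ)/def2-SVP in the gas phase stands at 10.8 kcal/mol above the minimum at the reactant end of the path; H2-O8 is 0.99 Å long (bond order 0.78), H2-C2 is 1.92 Å long (0.07), C6-S5 is 2.83 Å long (0.08). At 97% of that stretch the path is not yet at its end: the energy there lies 3.0 kcal/mol above the minimum at the product end of the path. In the calculation the step comes out with a 7.8 kcal/mol reaction energy in electronic energy between the minima at the two ends of the path at B3LYP-D3(BJ)/def2-SVP in the gas phase. A basis as small as def2-SVP describes oxidised sulfur poorly. This step's reaction energy is better taken from ωB97M-V/def2-TZVP, which on the same geometries gives +16.4 kcal/mol.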